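Start at the reactant end of the path, where every bond still stands as drawn: `CC(=O)[C:8]1=[CH:2][CH2:7][C:3](=O)[O:5][CH2:6]1>>CC(=O)[C:8]([CH:2]=[CH2:7])=[CH2:6].O=[C:3]=[O:5]`. The step drawn here, read from left to right, is a retro-hetero-Diels-Alder loss of carbon dioxide from a 3,6-dihydro-2-pyranone to a diene.

The reactant, `CC(=O)[C:8]1=[CH:2][CH2:7][C:3](=O)[O:5][CH2:6]1`, is a six-membered ring of five carbons and one oxygen. Walking round it from the substituted carbon gives C8, C2, C7, C3, O5, C6 and back to C8. C2-C8 is the ring's one carbon-carbon double bond. C3 carries a carbonyl oxygen outside the ring and is bonded to the ring oxygen O5, so the ring holds a cyclic ester.

Now for what sits on the reacting atoms. C8 bears the acetyl group: a ketone carbonyl carbon bonded straight to the ring, with a methyl group on its other side. C8 has no hydrogen, and the ketone carbonyl stands directly next to the ring double bond, attached at its C8 end. C2 bears one hydrogen. C7 is a methylene group between C2 and the ester carbon C3. C6 is a methylene group between C8 and O5, so it is the carbon that carries the ester's ring oxygen. O5 has nothing on it beyond its two ring neighbours, C3 and C6.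

Two bonds break, C7-C3 and C6-O5, and these two cuts take the ring apart. C3 leaves with O5 and its carbonyl oxygen as carbon dioxide, `O=[C:3]=[O:5]`. The four carbons left, C7, C2, C8 and C6, stay a chain, and that chain is the diene `[CH2:7]=[CH:2][C:8](=[CH2:6])C(C)=O`. The rest of the bookkeeping runs along the atoms. C7-C2 rises to a double bond. C8-C6 rises to a double bond. C2-C8 drops to a single bond. O5-C3 rises to a double bond, which gives carbon dioxide its second carbon-oxygen double bond. Nothing joins atoms that were apart in the reactant, and no hydrogen moves: C7 and C6 are still methylene groups, now the two ends of the diene, and C2 keeps its one hydrogen. The acetyl group stays on C8, an inner carbon of the diene between C2 and C6, and none of its own bonds are among those that change.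

Energies are electronic, at B3LYP-D3(BJ)/def2-SVP in the gas phase, counted from the minimum at the reactant end of the path; how far a bond has come means the share made of its change in Wiberg bond order between the path's two ends. This step's barrier is 38.4 kcal/mol and its reaction energy -0.9 kcal/mol. The saddle point has C7-C3 at 1.84 Å (bond order 0.55) and C6-O5 at 2.11 Å (bond order 0.31). At the saddle point the two breaking bonds have come 55% of their way on the mean; its class, 409 steps computed alike, has a median of 53%, with eight of ten from 50% to 56%: this step lies at the upper edge of that span, within a point of its end. These steps split at their median reaction energy, -0.4 kcal/mol: the half with the lower reaction energies has its saddle points at a median of 53%, the other half at 54%: within a point of each other: in this class the two halves do not part; this step is of the half with the lower reaction energies. Its class beside two others computed alike, in the order of their median reaction energies; each gives that median and the median of how far the bonds have come at the saddle points: a 1,3-dipolar cycloaddition of a nitrile imine to an alkyne, 149 steps: -107.9 kcal/mol, 15%; a transfer of two hydrogens from formic acid to an imine, drawn as one step, 37 steps: -17.3 kcal/mol, 50%; this step's class, 409 steps: -0.4 kcal/mol, 53%. Over the steps of this step's class the bond in C7-C3's place is the further along at the saddle point in 0 of every 100, the one in C6-O5's place in 100; in 0 the two are level or no call can be made; in this step C6-O5 is the further along. In this step's class the bonds have come within 3 points of the class's median in eight of ten or more of the steps: so much to allow for on a next step of the class.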